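The forecaster saw the two drawn structures, the list of bonds that change, and the method; it saw no computed energy, length or bond order. The reactant `CC(=O)[C@H:3]([C:2]#[CH:6])[O:1][CH:9]=[CH2:5]` carries on C3 three things: an acetyl group, the ethynyl unit made of C2 and C6, and the oxygen O1 of a vinyl ether whose carbons are C9 and C5. The product `CC(=O)[CH:3]=[C:2]=[CH:6][CH2:5][CH:9]=[O:1]` is an open chain. Reading one structure against the other, C5-C6 forms and O1-C3 breaks. Around these two events the multiple bonds shift: C9-O1 rises to a double bond, C3-C2 rises to a double bond, and C5-C9 drops to a single bond. The triple bond between C2 and C6 ends as one side of an allene, and O1 ends as the oxygen of an aldehyde. The reacting atoms O1, C3, C2, C6, C5 and C9 form a ring of six atoms at the transition state, with the acetyl carbonyl group in the s-cis shape relative to the forming C3-C2 double bond.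

From these structures the forecaster pictured a single transition state in which cleavage and bond making occur without an intermediate. The forecaster reasoned that the acetyl group on C3 would let that carbon carry developing character as the bond to O1 lengthens, and that this should lower the barrier somewhat and encourage a fairly advanced cleavage. The forecaster argued that C6 is a linear alkyne terminus, so the new bond to C5 should still be long at the transition state. It reasoned that making a carbonyl group from a vinyl ether gives a favourable driving force, so the transition state should not be late. Weighing these points, the forecaster expected a transition state roughly midway between the two sides. For the s-cis shape the forecaster expected eclipsing and poorer overlap of the termini, which should add to the barrier against the alternative shape.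

The geometry of the saddle point comes before any energy. The optimised structure has a C5-C6 distance of 2.40 Å at the transition state. The forecast of 2.22 Å for C5-C6 was 0.18 Å too short. The same carbon pair reaches a C5-C6 distance of 1.51 Å at the product end of the path. The ether bond starts with an O1-C3 distance of 1.42 Å at the reactant end of the path, and at the saddle point the calculation finds an O1-C3 distance of 1.86 Å at the transition state. On this breaking bond, the forecast of 1.95 Å for O1-C3 was 0.09 Å too long, which counts as a hit. The structure is a true saddle point with a single imaginary frequency of 451i cm-1, and O1-C3 makes up 59% of the stretching of the two forming and breaking bonds in the imaginary mode.

How far the bonds have come is a question of bond orders, for which charges are IAO charges and bond orders are Wiberg bond orders in the IAO basis, at B3LYP-D3(BJ)/def2-SVP. The two bonds that are made and broken show a C5-C6 bond order of 0.24 at the transition state and an O1-C3 bond order of 0.47. Set against the whole change of each, C5-C6 stands at 24% of its change in bond order, while O1-C3 stands at 49% of its change in bond order. Over the pair, the two forming and breaking bonds have made 37% of their change in bond order on average. As to where the saddle point lies between the two sides, the blind forecast that the transition state would be central does not hold: the transition state is early.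

The height of the climb remains. For the energies, barriers are counted from the reactant at its lowest located minimum; unless something else is named they are given in electronic energy, in the gas phase, at ωB97M-V/def2-TZVP//B3LYP-D3(BJ)/def2-SVP. Across the whole step the computed structures give a reaction energy of -25.8 kcal/mol in electronic energy between the separate, relaxed molecules of the two sides at ωB97M-V/def2-TZVP//B3LYP-D3(BJ)/def2-SVP in the gas phase. The saddle point stands for a barrier in electronic energy above the reactant at its lowest located minimum at ωB97M-V/def2-TZVP//B3LYP-D3(BJ)/def2-SVP in the gas phase that comes to 32.4 kcal/mol. The blind forecast of 33.0 kcal/mol for the barrier in electronic energy above the reactant at its lowest located minimum at ωB97M-V/def2-TZVP//B3LYP-D3(BJ)/def2-SVP in the gas phase was 0.6 kcal/mol too high, which counts as a hit.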